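`COC(OC)[C@H:5]([CH:4]=[CH2:7])[N+:9](C)(C)[O-:2]>>COC(OC)/[CH:5]=[CH:4]\[CH2:7][O:2][N:9](C)C`

`C[N+:9](C)([C@@H:5](c1ccccc1Cl)[CH:4]=[CH2:7])[O-:2]>>C[N:9](C)[O:2][CH2:7]/[CH:4]=[CH:5]\c1ccccc1Cl`

The two reactions shown share their class: either one, taken from left to right as drawn, is a [2,3]-Meisenheimer rearrangement of an allylic amine oxide.

The reacting core is the same in the dimethoxymethyl member and the 2-chlorophenyl member. On the left-hand side of each stands a tertiary amine oxide: N9 carries a formal positive charge, two methyl groups, the negatively charged O2 and the carbon C5. C5 holds a hydrogen, the changed group and a vinyl group, in which C4 is double-bonded to the methylene end C7. On the right-hand side of each stands a neutral molecule in which O2 links N9 to C7. Between the two sides, the C7-O2 bond forms and the C5-N9 bond breaks. C4-C5 rises to a double bond, and C7-C4 drops to a single bond. The one group that is changed stands on C5. In the dimethoxymethyl member it is a carbon bearing two methoxy groups and a hydrogen; in the 2-chlorophenyl member it is a benzene ring with chlorine on the ring carbon next to the point of attachment. On the left-hand side, the group sits on the carbon of the C5-N9 bond. On the right-hand side, it sits on a carbon of the C4-C5 double bond, with C4 between it and C7.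

The structures of reactants and products were optimised once, in the gas phase, and both media use them; the reaction energies compared are electronic ones, from the single level B3LYP-D3(BJ)/def2-SVP; reaction energies are ranked with their signs, the more negative being the lower, and not ranked at 1.0 kcal/mol or less apart; both reaction energies are defined alike: the difference between the reactant and the product, each at its lowest located minimum, with the left-hand side subtracted.

In the gas phase, -16.1 kcal/mol is computed as the reaction energy of the dimethoxymethyl member, -17.0 kcal/mol as that of the 2-chlorophenyl member; neither is named as the lower, since 0.9 kcal/mol is too close to call.

The dimethoxymethyl member has a reaction energy of -12.5 kcal/mol in a conductor-like polarizable continuum model of toluene, the 2-chlorophenyl member one of -13.9 kcal/mol; the two differ by 1.4 kcal/mol, with the 2-chlorophenyl member the lower.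

Subtracting the dimethoxymethyl member's reaction energy from the 2-chlorophenyl member's gives the energy of a formal exchange: the 2-chlorophenyl member's reaction forwards, the dimethoxymethyl member's backwards.

The dimethoxymethyl member's reaction energy shifts by +3.6 kcal/mol between the gas phase and the conductor-like model of toluene; the 2-chlorophenyl member's shifts by +3.1 kcal/mol: the difference goes from -0.9 kcal/mol to -1.4 kcal/mol, a change of 0.5 kcal/mol.

For this class the count runs over 128 pairs, which draw on 81 reactions: the median sizes are 3.6 kcal/mol for the shift of a reaction energy and 0.4 kcal/mol for the change of a difference; in eight pairs out of ten the change stays at 0.7 kcal/mol or less; for the 81 pairs that can be ranked in the gas phase, the ranking in the conductor-like model of toluene is the same in 77, reversed in none and too close to call in 4; this pair is one of the pairs counted for the class.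

In the case of one more pair from this class, estimate the difference in the conductor-like model of toluene by the one in the gas phase; eight times out of ten the two lie within 0.7 kcal/mol; the ranking is kept in 77 of 81 ranked pairs; single reaction energies are shifted at least twice as much, 3.6 kcal/mol against 0.4 kcal/mol in the median; whether the continuum model is right in itself, these counts do not say.

In this pair the difference changes by 0.5 kcal/mol, within the rule's 0.7 kcal/mol; and a ranking is possible in the conductor-like model of toluene (the 2-chlorophenyl member lower) but not in the gas phase.

How often such an estimate holds was counted on some computed cases of the class; for further cases it may hold less often.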